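Look at the two starting materials as drawn, `C/[C:3](=[N:8]\C(F)(F)F)[O:5][c:9]1ccccc1` and `C/[C:3](=[N:8]\c1ccc(C#N)cc1)[O:5][c:9]1ccccc1`. Both have the same core: C3 carries a methyl group, a double bond to N8 and a single bond to O5, and O5 carries a phenyl ring through its ring carbon C9. The two differ only in the group on N8, a trifluoromethyl group in one and a 4-cyanophenyl group in the other. Comparing starting material and product tells you what has to happen. The phenyl ring moves from oxygen to nitrogen: C9-N8 forms, C9-O5 breaks, C3-N8 drops to a single bond and O5-C3 rises to a double bond. N8 is the atom that picks up the new bond, and the changed group sits directly on it.

From the structures alone, the forecaster pictured N8 pushing its lone pair into the phenyl ring at C9. It reasoned that a trifluoromethyl group bound directly to N8 would lower the energy of that lone pair and make N8 a poor nucleophile toward C9. It judged that the 4-cyanophenyl group would pull on the same lone pair only moderately. The forecaster expected the 4-cyanophenyl member to have the lower barrier, and it guessed the size of the gap.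

Energies are given in electronic energy at ωB97M-V/def2-TZVP//B3LYP-D3(BJ)/def2-SVP in the gas phase, unless something else is named, and a barrier is counted from the minimum at the reactant end of the path. The blind forecast that the 4-cyanophenyl member would have the lower barrier holds: the barrier in electronic energy above the minimum at the reactant end of the path at ωB97M-V/def2-TZVP//B3LYP-D3(BJ)/def2-SVP in the gas phase for the 4-cyanophenyl member, 44.6 kcal/mol, is lower than that for the trifluoromethyl member, 47.1 kcal/mol. As for the size of the difference, the blind forecast of 4.0 kcal/mol for the gap by which the 4-cyanophenyl member would lie below the other, both barriers taken in electronic energy above the minimum at the reactant end of the path at ωB97M-V/def2-TZVP//B3LYP-D3(BJ)/def2-SVP in the gas phase, came out 1.5 kcal/mol too large, which counts as a hit. In the calculation, the barrier in electronic energy above the minimum at the reactant end of the path at ωB97M-V/def2-TZVP//B3LYP-D3(BJ)/def2-SVP in the gas phase of the 4-cyanophenyl member lies 2.5 kcal/mol below that of the trifluoromethyl member.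

Now the transition state of each member. By bond order is meant the Wiberg bond order in the IAO basis, at B3LYP-D3(BJ)/def2-SVP. For the position along the path, the transition state is central in both members. The two members are about the same in the mean share of their change in bond order that the two forming and breaking bonds have made and the synchronicity, all at the transition state. Taking the trifluoromethyl member on its own, at the transition state of the trifluoromethyl member, C9-O5 and C9-N8 are about equally far along.

Now the bonds one at a time. The changed group stands on N8. The bond to ask about next is C9-N8, the new bond at that atom. C9-N8 at the transition state of the trifluoromethyl member, 1.92 Å, is longer than that bond at the transition state of the 4-cyanophenyl member, 1.88 Å. The other bond at C9 to ask about is C9-O5, the one that breaks. C9-O5 at the transition state of the trifluoromethyl member, 1.84 Å, is longer than that bond at the transition state of the 4-cyanophenyl member, 1.78 Å.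

The step ends at the products, `C[C:3](=[O:5])[N:8]([c:9]1ccccc1)C(F)(F)F` and `C[C:3](=[O:5])[N:8]([c:9]1ccccc1)c1ccc(C#N)cc1`, with O5 doubly bonded to C3 and the phenyl ring now on N8. The reaction energy in electronic energy between the minima at the two ends of the path at ωB97M-V/def2-TZVP//B3LYP-D3(BJ)/def2-SVP in the gas phase for the trifluoromethyl member, -10.1 kcal/mol, is higher than that for the 4-cyanophenyl member, -12.6 kcal/mol.

Does the C9-O5 distance at the transition state go along with the barrier in this pair?

In this pair the lower barrier in electronic energy above the minimum at the reactant end of the path at ωB97M-V/def2-TZVP//B3LYP-D3(BJ)/def2-SVP in the gas phase goes with the shorter C9-O5 distance at the transition state.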